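`O=c1o[cH:7][c:5](C(F)(F)F)[cH:1][cH:3]1.CS[C:2]#[CH:4]`

One position changes in this series: the group on C2 of the alkyne. Six groups go there: methylthio, 2-pyridyl, 4-nitrophenyl, methoxy, difluoromethyl and oxazol-2-yl. The other partner stays the same throughout, a six-membered ring with one ring oxygen, a carbonyl group and a trifluoromethyl group, `O=c1ccc(C(F)(F)F)co1`. With the methylthio alkyne `C#CSC`, the reaction as drawn is `O=c1o[cH:7][c:5](C(F)(F)F)[cH:1][cH:3]1.CS[C:2]#[CH:4]>>CS[C:2]1=[CH:4][C@@H:7]2OC(=O)[C@H:3]1[CH:1]=[C:5]2C(F)(F)F`.

Every member builds the same bridged skeleton. Two bonds form: C3-C2 and C7-C4. C3 sits next to the carbonyl carbon, C7 sits next to the ring oxygen, and C5 carries the trifluoromethyl group. The triple bond C2-C4 ends as a ring double bond, C1-C5 rises to a double bond, and C3-C1 and C5-C7 each drop to a single bond.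

The varied group sits directly on C2, the alkyne carbon that bonds to C3, while C4 keeps its hydrogen and bonds to C7. The atom that joins the group to C2 sorts the members as drawn: sulfur in methylthio, oxygen in methoxy, carbon in the other four. Of those four, 2-pyridyl and oxazol-2-yl each attach through a ring carbon with a ring nitrogen beside it, 4-nitrophenyl attaches through a benzene ring with the nitro group para to the alkyne, and difluoromethyl attaches through a saturated carbon bearing two fluorines.

How high is the climb for each group, and what changes along with it? What follows is electronic energy at ωB97M-V/def2-TZVP on geometries from B3LYP-D3(BJ)/def2-SVP in the gas phase wherever nothing else is named, with each barrier counted from the separated molecules. Start with the sulfur group and the pyridine ring: in the calculation, the barrier in electronic energy above the separated molecules at ωB97M-V/def2-TZVP//B3LYP-D3(BJ)/def2-SVP in the gas phase for the methylthio member, 22.1 kcal/mol, is higher than that for the 2-pyridyl member, 21.0 kcal/mol. The next pair is 4-nitrophenyl and methoxy: the barrier in electronic energy above the separated molecules at ωB97M-V/def2-TZVP//B3LYP-D3(BJ)/def2-SVP in the gas phase for the 4-nitrophenyl member, 22.8 kcal/mol, is higher than that for the methoxy member, 21.6 kcal/mol. For the remaining two groups, the barrier in electronic energy above the separated molecules at ωB97M-V/def2-TZVP//B3LYP-D3(BJ)/def2-SVP in the gas phase for the difluoromethyl member, 20.5 kcal/mol, and that for the oxazol-2-yl member, 20.8 kcal/mol, are about the same. The six barriers cover a range of 2.3 kcal/mol between the lowest and the highest value of the barrier in electronic energy above the separated molecules at ωB97M-V/def2-TZVP//B3LYP-D3(BJ)/def2-SVP in the gas phase in the series.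

Now the reaction energies. First comes a reaction energy for the methylthio member of -43.3 kcal/mol in electronic energy between the separate, relaxed molecules of the two sides at ωB97M-V/def2-TZVP//B3LYP-D3(BJ)/def2-SVP in the gas phase, with a reaction energy for the 2-pyridyl member of -44.1 kcal/mol in electronic energy between the separate, relaxed molecules of the two sides at ωB97M-V/def2-TZVP//B3LYP-D3(BJ)/def2-SVP in the gas phase beside it. The next two are a reaction energy for the 4-nitrophenyl member of -40.1 kcal/mol in electronic energy between the separate, relaxed molecules of the two sides at ωB97M-V/def2-TZVP//B3LYP-D3(BJ)/def2-SVP in the gas phase and a reaction energy for the methoxy member of -51.7 kcal/mol in electronic energy between the separate, relaxed molecules of the two sides at ωB97M-V/def2-TZVP//B3LYP-D3(BJ)/def2-SVP in the gas phase. The remaining two are a reaction energy for the difluoromethyl member of -44.9 kcal/mol in electronic energy between the separate, relaxed molecules of the two sides at ωB97M-V/def2-TZVP//B3LYP-D3(BJ)/def2-SVP in the gas phase and a reaction energy for the oxazol-2-yl member of -46.0 kcal/mol in electronic energy between the separate, relaxed molecules of the two sides at ωB97M-V/def2-TZVP//B3LYP-D3(BJ)/def2-SVP in the gas phase. Does the reaction energy go along with the barrier here?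

Among the six members, in six of the seven pairs that differ in both, the lower barrier in electronic energy above the separated molecules at ωB97M-V/def2-TZVP//B3LYP-D3(BJ)/def2-SVP in the gas phase goes with the lower reaction energy between the separate, relaxed molecules of the two sides, in the other one with the higher; in one further pair the barrier differs though the reaction energy does not.

By bond order is meant the Wiberg bond order in the IAO basis, by charge the IAO charge, at B3LYP-D3(BJ)/def2-SVP. The ring carbon C3 is the next place to look. The calculation finds -0.24 e on C3 at the transition state of the methylthio member, -0.20 e on C3 at the transition state of the 2-pyridyl member and -0.20 e on C3 at the transition state of the 4-nitrophenyl member. Beside these stand -0.26 e on C3 at the transition state of the methoxy member, -0.19 e on C3 at the transition state of the difluoromethyl member and -0.17 e on C3 at the transition state of the oxazol-2-yl member. Does the charge on C3 go along with the barrier here?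

Among the six members, in five of the six pairs that differ in both, the lower barrier in electronic energy above the separated molecules at ωB97M-V/def2-TZVP//B3LYP-D3(BJ)/def2-SVP in the gas phase goes with the less negative charge on C3 at the transition state, in the other one with the more negative; in two further pairs the barrier differs though that charge does not.

How evenly do the two new bonds come along? The transition state is early in all six members. On average the two forming bonds stand at 32% of their change in bond order at the transition state of the methylthio member, and at the transition state of the methylthio member, C3-C2 is less advanced than C7-C4. C7-C4 is further along than C3-C2 at the transition state of the methoxy member. For all six groups, in rising order of the synchronicity at the transition state: the methylthio member, 0.34; the methoxy member, 0.40; the 4-nitrophenyl member, 0.53, and the 2-pyridyl member, 0.56, about the same; the oxazol-2-yl member, 0.87, and the difluoromethyl member, 0.88, about the same.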